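`C=C/[CH:1]=[N+:7](\C)[CH2-:4].c1cncc([C:6]#[CH:5])c1`

I start with the ring of atoms in which the bonds change. Five atoms stand in it: C1, N7 and C4 from one partner, C5 and C6 from the other. I write the step down as drawn: `C=C/[CH:1]=[N+:7](\C)[CH2-:4].c1cncc([C:6]#[CH:5])c1>>C=C[C@@H:1]1[N:7](C)[CH2:4][C:6](c2cccnc2)=[CH:5]1`.

I read the left side. One partner is `C=C/[CH:1]=[N+:7](/[CH2-:4])C`. C1 carries a hydrogen and a vinyl group and is double-bonded to N7. N7 has a formal plus charge and a methyl group. C4 is a methylene end on N7 with a formal minus charge. So N7 stands in the middle of a three-atom unit, with C1 at one end and C4 at the other. The other partner is `[CH:5]#[C:6]c1cccnc1`. C5 and C6 share a triple bond. C5 carries a hydrogen. C6 carries the pyridine ring.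

Now the right side: `C=C[C@H:1]1[CH:5]=[C:6](c2cccnc2)[CH2:4][N:7]1C`. I trace the new ring: C1 to N7, N7 to C4, C4 to C6, C6 to C5, C5 back to C1. In the drawing that ring holds four carbons and one nitrogen. Two bonds form, C1-C5 and C4-C6. C1-N7 drops to a single bond. C5-C6 drops to a double bond. N7 is neutral on this side, with three single bonds. The vinyl group stays on C1, and the pyridine ring stays on C6.

As drawn, from left to right, this step is a 1,3-dipolar cycloaddition of an azomethine ylide to an alkyne.

I have the structures, so I fix what the numbers will mean. The setting, unless another is named: electronic energy, B3LYP-D3(BJ)/def2-SVP, the gas phase, with a barrier measured from the complex of the two partners. The bond orders are of Wiberg's kind, in the IAO basis and the charges are IAO charges.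

I follow the path from the reactant end. The atoms to watch are C1 and C5, and C4 and C6. In the calculation, once 25% of the stretch of the path in which the bonds change lies behind, the electronic energy at B3LYP-D3(BJ)/def2-SVP in the gas phase has come to 4.1 kcal/mol above the complex of the two partners; C1-C5 measures 2.36 Å (bond order 0.23), C4-C6 measures 2.53 Å (0.17).

How high is the barrier? The climb comes out as a barrier that comes to 4.1 kcal/mol above the complex of the two partners, in electronic energy at B3LYP-D3(BJ)/def2-SVP in the gas phase. Beside it stands a barrier that comes to 4.6 kcal/mol above the complex of the two partners, in electronic energy at ωB97M-V/def2-TZVP//B3LYP-D3(BJ)/def2-SVP in the gas phase.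

Where does the transition state lie? The transition state comes at 27% of the stretch of the path in which the bonds change.

How far have the bond changes come there? Judged by how far the bond changes have come at the transition state, 21% on average (under 40% early, over 60% late), the transition state is early; the per cent of the stretch says where it lies on the way, which is another measure.

The path has a single stage.

I turn back to C1-C5 and C4-C6. Computed along the path, once 76% of the stretch of the path in which the bonds change lies behind, the electronic energy at B3LYP-D3(BJ)/def2-SVP in the gas phase has come to 29.1 kcal/mol below the complex of the two partners; C1-C5 measures 1.77 Å (bond order 0.84), C4-C6 measures 1.86 Å (0.78).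

At 76% of that stretch the path is not yet at its end: the energy there lies 40.5 kcal/mol above the minimum at the product end of the path. The calculation gives a reaction energy that comes to -69.6 kcal/mol between the minima at the two ends of the path, in electronic energy at B3LYP-D3(BJ)/def2-SVP in the gas phase.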